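`[N-:3]=[N+:5]=[O:2].COC(=O)[CH:1]=[C:9](C)C`

An ester group and one hydrogen sit on C1 and two methyl groups on C9, the two ends of the double bond in the reaction as drawn, `[N-:3]=[N+:5]=[O:2].COC(=O)[CH:1]=[C:9](C)C>>COC(=O)[C@H:1]1[O:2][N:5]=[N:3][C:9]1(C)C`. As drawn, from left to right, this step is a 1,3-dipolar cycloaddition of nitrous oxide to an alkene. The alkene `COC(=O)[CH:1]=[C:9](C)C` is an unsaturated methyl ester whose carbonyl carbon is attached directly to C1. The other partner, `[N-:3]=[N+:5]=[O:2]`, is a chain of three atoms, N3, N5 and O2, drawn with double bonds along it, a formal negative charge on the terminal N3 and a formal positive charge on the central N5; O2, at the other end, carries no formal charge. Two bonds form: O2-C1 joins the oxygen end of the chain to the carbon bearing the ester group, and N3-C9 joins the nitrogen end to the carbon bearing the methyl groups. C1-C9 drops to a single bond, and O2-N5 drops to a single bond. The product `COC(=O)[C@H:1]1[O:2][N:5]=[N:3][C:9]1(C)C` is a neutral ring with the atoms C1, O2, N5, N3 and C9 in that sequence, and the formal charges of the chain are gone from it. C1 is drawn there with one defined configuration. One level serves throughout, B3LYP-D3(BJ)/def2-SVP, and the energies are electronic; a barrier is counted from the separated molecules; nothing was optimised in a solvent model: the gas-phase geometries are kept, and the energy in such a model is computed on them as they are. For this step a barrier of 28.2 kcal/mol in a conductor-like polarizable continuum model of acetonitrile stands beside one of 26.5 kcal/mol in the SMD (solvation model based on density) continuum model of acetonitrile; the shift with the change of model is -1.7 kcal/mol. With 284 steps of this class counted, the same change of model shifts the barrier by -1.5 kcal/mol in the median, and by -1.9 kcal/mol to -1.2 kcal/mol in eight of ten; this step, itself counted, lies within that span. Where a further step of this class comes in, the barrier in the conductor-like model of acetonitrile less 1.5 kcal/mol serves as the estimate of the one in the SMD model of acetonitrile, the margin being 0.4 kcal/mol, the farthest that the span runs from its median; the margin tells how well the one model's barrier can stand in for the other's, nothing on either model's accuracy. Carried out on this step, the rule gives 28.2 kcal/mol less 1.5 kcal/mol, that is 26.7 kcal/mol, and the calculation in the SMD model of acetonitrile has 26.5 kcal/mol, so that 0.2 kcal/mol lies between the two, inside the margin; with nothing taken off the gap would be 1.7 kcal/mol.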